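`CCC[C:4]1=[C:6](C(F)(F)F)[C@H:2]2CC[C@@H:7]1[C:5]2=[O:9]>>CCC[C:4]1=[CH:7]CC[CH:2]=[C:6]1C(F)(F)F.[C-:5]#[O+:9]`

`CC(=O)OC[C:4]1=[C:6](C(F)(F)F)[C@H:2]2CC[C@@H:7]1[C:5]2=[O:9]>>CC(=O)OC[C:4]1=[CH:7]CC[CH:2]=[C:6]1C(F)(F)F.[C-:5]#[O+:9]`

Taken from left to right as drawn, the one reaction is a cheletropic loss of carbon monoxide from a cyclic ketone to a diene and so is the other.

The propyl member and the acetoxymethyl member share one framework and one set of reacting atoms. In each, the left-hand side is a single bicyclic ketone. Its six-membered carbon ring consists of C2, C6, C4, C7 and two methylene carbons, and the carbonyl carbon C5, double-bonded to O9, forms a one-atom bridge between C2 and C7. C6 carries a trifluoromethyl group and is double-bonded to C4.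

The right-hand side of each reaction holds two molecules: a six-membered ring with two carbon-carbon double bonds, and carbon monoxide, made up of C5 and O9. C2-C5 breaks and C7-C5 breaks, so the one-atom bridge is gone from the ring. C2-C6 rises to a double bond, and C4-C7 rises to a double bond. C6-C4 drops to a single bond, which joins the two new double bonds. C5-O9 is drawn as a triple bond on the right, with a formal negative charge on C5 and a formal positive charge on O9.

The one changed group stands on C4: a propyl group in the propyl member, an acetoxymethyl group in the acetoxymethyl member. On both sides of each reaction it sits directly on an atom whose bonds change, and that atom is bonded to C7, one of the two carbons that part from C5.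

Two reaction energies within 1.0 kcal/mol of each other are too close to call; otherwise the more negative one is named as the lower; neither the kind of energy nor the level changes: each number is an electronic reaction energy at B3LYP-D3(BJ)/def2-SVP; structures are not part of the comparison: reactants and products are the gas-phase ones in both media; both reaction energies are defined alike: the difference between the separate, relaxed molecules of the two sides, with the left-hand side subtracted.

Taken in the gas phase, the reaction energy is 12.3 kcal/mol in the propyl member's case and 12.3 kcal/mol in the acetoxymethyl member's; the two are the same to the tenth: too close to call.

The reaction energies in a conductor-like polarizable continuum model of acetonitrile are 14.4 kcal/mol (the propyl member) and 13.2 kcal/mol (the acetoxymethyl member); the acetoxymethyl member's reaction energy is the lower of the two, by 1.2 kcal/mol.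

Run the acetoxymethyl member's reaction forwards and the propyl member's backwards, on paper: the energy of that exchange is the acetoxymethyl member's reaction energy less the propyl member's.

The step from the gas phase to the conductor-like model of acetonitrile changes the reaction energy of the propyl member by +2.1 kcal/mol and that of the acetoxymethyl member by +0.9 kcal/mol; the difference reads 0.0 kcal/mol in the gas phase and -1.2 kcal/mol in the conductor-like model of acetonitrile and so changes by 1.2 kcal/mol.

From 264 reactions of this class 320 pairs were formed and counted: a reaction energy shifts by 2.3 kcal/mol in the median, a difference by 0.4 kcal/mol (sizes only); eight in ten differences change by 0.9 kcal/mol at most; of 192 pairs with a lower member in the gas phase, that member is still the lower in the conductor-like model of acetonitrile in 175, the other one in none, and the call is too close in 17; this pair was itself counted.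

If a further pair from the class is to be judged, estimate the difference in the conductor-like model of acetonitrile by the one in the gas phase; eight times out of ten the two lie within 0.9 kcal/mol; in 175 of the 192 ranked pairs the lower member stays the same; the 0.4 kcal/mol of a difference compares with 2.3 kcal/mol for a reaction energy on its own: at least double; agreement between the two settings is counted; the accuracy of the continuum model is a separate matter.

This pair: a change of 1.2 kcal/mol in the difference, outside the 0.9 kcal/mol that covers eight pairs in ten; no ranking can be given in the gas phase; in the conductor-like model of acetonitrile the acetoxymethyl member is the lower.

How often such an estimate holds was counted on some computed cases of the class; for further cases it may hold less often.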